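`CC(=O)OC[C:8]1=[CH:7][CH:2]=[CH:5][C@@H:3]1[SiH3:9]>>CC(=O)OC[C:8]1([SiH3:9])[CH:7]=[CH:2][CH:5]=[CH:3]1`

`F[C:8]1=[CH:7][CH:2]=[CH:5][C@H:3]1[SiH3:9]>>F[C:8]1([SiH3:9])[CH:7]=[CH:2][CH:5]=[CH:3]1`

As drawn, from left to right, either reaction is a [1,5]-sigmatropic shift of a silyl group around a cyclopentadiene ring.

One group separates the two structures: the acetoxymethyl member carries an acetoxymethyl group on C8, and the fluoro member carries a fluorine atom there. Everything else in the two drawings is alike, apart from the configuration drawn at C3 in the starting molecules, which does not affect the barriers. Each starting molecule has a five-membered carbon ring, C8, C7, C2, C5 and C3, with double bonds at C8-C7 and C2-C5. C3 is the one saturated ring carbon; it holds a hydrogen and the silyl group, whose silicon is Si9, and it is bonded directly to C8. In the shift, the same for both members, Si9-C3 breaks and Si9-C8 forms, so the silyl group passes to the neighbouring ring carbon. The double bonds of the ring change places as drawn: C8-C7 drops to a single bond, as does C2-C5; C3-C5 rises to a double bond, as does C7-C2. The changed group thus sits on an atom that gains a bond, and it stays on that atom. Each product again has a cyclopentadiene ring, now with C8 as its saturated carbon, holding the silyl group and the group that tells the members apart; C3 keeps its hydrogen.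

Every barrier below is computed at B3LYP-D3(BJ)/def2-SVP in the gas phase; gaps of 1.0 kcal/mol or less are left uncalled; a barrier means, for both members, the height above the reactant at its lowest located minimum; one set of geometries, from B3LYP-D3(BJ)/def2-SVP, serves both kinds of energy, and the harmonic frequencies come from there too; the free energies are for 298.15 K, each molecule taken as an ideal gas at 1 atm. In electronic energy the calculation gives 16.6 kcal/mol for the acetoxymethyl member and 19.8 kcal/mol for the fluoro member: the two lie 3.2 kcal/mol apart, and the acetoxymethyl member has the lower barrier. The barriers in free energy are 17.4 kcal/mol for the acetoxymethyl member and 20.1 kcal/mol for the fluoro member, a gap of 2.7 kcal/mol with the acetoxymethyl member as the lower. The change from electronic energy to free energy moves the acetoxymethyl member's barrier by +0.8 kcal/mol and the fluoro member's by +0.3 kcal/mol; with its sign, as the fluoro member's barrier less the acetoxymethyl member's, the gap reads +3.2 kcal/mol and then +2.7 kcal/mol: a move of 0.5 kcal/mol. For the 132 pairs counted in this class, which 107 reactions make up, by size, the median move is 0.5 kcal/mol for a barrier and 0.3 kcal/mol for a gap, and eight gaps of ten move by 0.6 kcal/mol or less; where the gap is called in electronic energy, in 98 pairs, the order holds in free energy in 93, turns in none and is too close to call in 5; the count takes in this pair too. With a further pair of the class in view, the estimate of the gap in free energy is the gap in electronic energy, to within 0.6 kcal/mol in eight cases of ten; the barriers themselves move somewhat further: 0.5 kcal/mol in the median against 0.3 kcal/mol, less than twice as far; none of these numbers says how accurate the harmonic treatment is. The gap of this pair moves by 0.5 kcal/mol, which lies within the 0.6 kcal/mol that covers eight cases of ten; and the order stands: the lower barrier is the acetoxymethyl member's in electronic energy and in free energy.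

How often such an estimate holds was counted on some computed cases of the class; for further cases it may hold less often.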